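`CC(=O)/[CH:4]=[N+:3](/C)[O-:5].C[C:8]#[C:9]CC#N>>CC(=O)[C@H:4]1[N:3](C)[O:5][C:9](CC#N)=[C:8]1C`

`CC/[CH:4]=[N+:3](/C)[O-:5].C[C:8]#[C:9]CC#N>>CC[C@@H:4]1[N:3](C)[O:5][C:9](CC#N)=[C:8]1C`

Read from left to right, both reactions drawn here are of one class: each is a 1,3-dipolar cycloaddition of a nitrone to an alkyne.

The alkyne is the same in the acetyl member and the ethyl member: its triple bond joins C8 and C9, C8 bears a methyl group, and C9 bears a methylene carbon that ends in a cyano group. The nitrones also share a core, in which C4 is doubly bonded to N3, and N3 carries a methyl group and the oxygen O5; N3 has the formal positive charge and O5 the formal negative charge. C4 bears one hydrogen and one further group, and that group is the one change in the drawing: an acetyl group, attached through its carbonyl carbon, in the acetyl member, and an ethyl group, attached through its methylene carbon, in the ethyl member. It sits directly on an atom that gains a bond. In both reactions two bonds form, C4-C8 and O5-C9, and no bond breaks as drawn. C4-N3 drops to a single bond, and C8-C9 drops to a double bond. Each product is a neutral ring of five atoms, running N3, O5, C9, C8, C4, with the double bond between C8 and C9. In it, C9 keeps the cyanomethyl chain, C8 and N3 keep their methyl groups, and C4 holds hydrogen and the acetyl or ethyl group.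

No structure is optimised anew for the other kind of energy: geometries and harmonic frequencies are those of B3LYP-D3(BJ)/def2-SVP; the level B3LYP-D3(BJ)/def2-SVP and the gas phase hold for every barrier here; which barrier is the lower is said only for gaps over 1.0 kcal/mol; for either member a barrier is the height above the separated molecules; to get the zero-point-corrected energy, the harmonic vibrations' zero-point energy is added to the electronic energy. In electronic energy one finds a barrier of 6.5 kcal/mol for the acetyl member and of 8.7 kcal/mol for the ethyl member: the acetyl member has the lower one, by 2.2 kcal/mol. For the acetyl member the barrier in the zero-point-corrected energy is 7.6 kcal/mol, for the ethyl member it is 9.7 kcal/mol: the two lie 2.1 kcal/mol apart, and the acetyl member has the lower barrier. The barriers move by +1.1 kcal/mol for the acetyl member and by +1.0 kcal/mol for the ethyl member between electronic energy and the zero-point-corrected energy; with its sign, as the ethyl member's barrier less the acetyl member's, the gap reads +2.2 kcal/mol and then +2.1 kcal/mol: a move of 0.1 kcal/mol. Among 266 counted pairs that 274 reactions of the class form, the median size of a barrier's move is 1.2 kcal/mol, that of a gap's move 0.1 kcal/mol; 0.3 kcal/mol or less holds for eight of ten gaps; among the 183 pairs with a called gap in electronic energy the order is the same in the zero-point-corrected energy for 178, the other way round for none and too close to call for 5; this pair is among those counted. With a further pair of the class in view, the gap in electronic energy stands for the gap in the zero-point-corrected energy, give or take 0.3 kcal/mol in eight cases of ten; the barriers themselves move at least twice as far: 1.2 kcal/mol in the median against 0.1 kcal/mol; none of these numbers says how accurate the harmonic treatment is. The gap of this pair moves by 0.1 kcal/mol, which lies within the 0.3 kcal/mol of eight in ten; the pair's order holds: the acetyl member has the lower barrier in electronic energy and in the zero-point-corrected energy.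

How often such an estimate holds was counted on some computed cases of the class; for further cases it may hold less often.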